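Both paths start from the same two molecules, so I fix those atoms and nothing else yet. `[CH:5]#[N+:8][NH-:9]` is a chain of three heavy atoms: C5, N8, N9. C5 is joined to N8 by a triple bond. N8 carries a formal plus charge and N9 a formal minus charge. `CO/[CH:1]=[CH:4]/C` has a double bond between C1 and C4. C1 carries the methoxy group and C4 the methyl group.

Each end of the chain has to bond to one carbon of that double bond, so a ring closes. I count its atoms: C5, N8, N9, C1, C4. That makes a ring of five, whichever way it closes. On both paths C5-N8 drops to a double bond as drawn, and C1-C4 drops to a single bond.

Now the fork. It is a matter of which end meets which carbon. On the methoxy-bearing carbon at carbon path, C5-C1 forms and N9-C4 forms: `[CH:5]#[N+:8][NH-:9].CO/[CH:1]=[CH:4]/C>>CO[C@@H:1]1[CH:5]=[N:8][NH:9][C@H:4]1C`. On the methoxy-bearing carbon at nitrogen path, C5-C4 forms and N9-C1 forms: `[CH:5]#[N+:8][NH-:9].CO/[CH:1]=[CH:4]/C>>CO[C@H:1]1[NH:9][N:8]=[CH:5][C@@H:4]1C`. I check this against the products. In `CO[C@@H:1]1[CH:5]=[N:8][NH:9][C@H:4]1C` C1 is joined to C5, and C4 to N9. In `CO[C@H:1]1[NH:9][N:8]=[CH:5][C@@H:4]1C` C1 is joined to N9, and C4 to C5. The two names are settled.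

The questions are clear to me. How far has each new bond come at its transition state? Do the two new bonds of one path keep pace? How high is each barrier, and which path has the smaller one?

I take the methoxy-bearing carbon at carbon path now. Its reacting atoms form a ring of five at the transition state. I need a measure for the progress of a bond: by bond order is meant the Wiberg bond order in the IAO basis, at B3LYP-D3(BJ)/def2-SVP. On that measure, C5-C1 has covered 30% of the way to its product bond order at the transition state of the methoxy-bearing carbon at carbon path. Its partner bond comes next: N9-C4 has covered 24% of the way to its product bond order.

Then the other path, again with a ring of five reacting atoms at its transition state. Here C5-C4 has covered 31% of the way to its product bond order at the transition state of the methoxy-bearing carbon at nitrogen path. For the second new bond, N9-C1 has covered 15% of the way to its product bond order.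

Now the energies. Unless something else is named, an energy here is an electronic energy at ωB97M-V/def2-TZVP on geometries from B3LYP-D3(BJ)/def2-SVP in the gas phase, and a barrier is counted from the separated molecules. I set the two paths side by side: from the methoxy-bearing carbon at carbon path to the methoxy-bearing carbon at nitrogen path the barrier in electronic energy above the separated molecules at ωB97M-V/def2-TZVP//B3LYP-D3(BJ)/def2-SVP in the gas phase goes down by 2.3 kcal/mol, from 12.7 kcal/mol to 10.4 kcal/mol. That gives me the verdict: the methoxy-bearing carbon at nitrogen path is favoured over the methoxy-bearing carbon at carbon path, of the paths computed.

What sets the two transition states apart? I start with the total amount of bond making. The mean share of their change in bond order that the two forming bonds have made at the transition state of the methoxy-bearing carbon at carbon path, 27%, and that at the transition state of the methoxy-bearing carbon at nitrogen path, 23%, are about the same. Next I ask how evenly each path shares that work between its two new bonds. The synchronicity at the transition state of the methoxy-bearing carbon at nitrogen path, 0.65, is smaller than that at the transition state of the methoxy-bearing carbon at carbon path, 0.88. Which bond has come further on the path with the uneven share? C5-C4 is further along than N9-C1 at the transition state of the methoxy-bearing carbon at nitrogen path. Where do the two saddle points stand between the starting molecules and the ring? The transition state is early in both paths.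

I turn to the two rings themselves. The reaction energy in electronic energy between the separate, relaxed molecules of the two sides at ωB97M-V/def2-TZVP//B3LYP-D3(BJ)/def2-SVP in the gas phase on the methoxy-bearing carbon at nitrogen path, -68.9 kcal/mol, is lower than that on the methoxy-bearing carbon at carbon path, -64.0 kcal/mol. To close, I read the barriers from the calculation that produced the geometries: the barrier in electronic energy above the separated molecules at B3LYP-D3(BJ)/def2-SVP in the gas phase on the methoxy-bearing carbon at carbon path, 9.5 kcal/mol, is higher than that on the methoxy-bearing carbon at nitrogen path, 6.6 kcal/mol.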